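`COC(=O)[c:9]1c(=O)o[cH:8][cH:6][cH:5]1.c1cc([CH:4]=[CH2:1])co1`

Bonds to make: C9-C1 and C8-C4, read off the drawn reaction `COC(=O)[c:9]1c(=O)o[cH:8][cH:6][cH:5]1.c1cc([CH:4]=[CH2:1])co1>>COC(=O)[C@:9]12C(=O)O[C@H:8]([CH:6]=[CH:5]1)[C@@H:4](c1ccoc1)[CH2:1]2`. As drawn, from left to right, this step is a Diels-Alder reaction of a 2-pyrone with an alkene.

The molecule with C9 in it is built on a six-membered ring of five carbons and one oxygen: C9, C5, C6, C8, the ring oxygen and an unlabelled lactone carbonyl carbon that closes back to C9. C9 carries a methyl ester group and has no hydrogen. C5, C6 and C8 each bear one hydrogen, and C8 is bonded to the ring oxygen. The partner is a furan with a vinyl group on a beta carbon: C4 is the vinyl carbon bonded to the furan and bears one hydrogen, while C1 is the methylene end.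

The right side is one bicyclic lactone. C9 and C8 are its bridgeheads, joined by three bridges of two atoms each: the lactone carbonyl carbon with the ring oxygen, C5 with C6, and C1 with C4. C9-C1 forms between the ester-bearing ring carbon and the methylene end. C8-C4 forms between the ring carbon on oxygen and the furan-bearing vinyl carbon. Drawing the left ring with alternating bonds, C9-C5 drops to a single bond, and so does C6-C8. C5-C6 rises to a double bond. C1-C4 drops to a single bond. No bond is drawn as broken outright.

One set of geometries, optimised at B3LYP-D3(BJ)/def2-SVP, serves both levels; by reaction energy is meant the difference between the separate, relaxed molecules of the two sides; the comparison is of electronic energies in the gas phase. This step's reaction energy is -12.8 kcal/mol at B3LYP/def2-SVP and -23.4 kcal/mol at B3LYP-D3(BJ)/def2-SVP: the reaction energy shifts by -10.6 kcal/mol. Among the 317 steps counted for this class, the same change of level shifts the reaction energy by -10.4 kcal/mol in the median, by -12.2 kcal/mol to -8.8 kcal/mol in eight of ten; this step is among those counted and lies inside that span. With a further step of this class in hand, take 10.4 kcal/mol off its reaction energy at B3LYP/def2-SVP to estimate the one at B3LYP-D3(BJ)/def2-SVP, give or take 1.8 kcal/mol (how far the span above reaches from its median); the margin tells how well the one level can stand in for the other in this class, not how accurate either is. Applied to this step, the rule turns -12.8 kcal/mol into -23.2 kcal/mol (less 10.4 kcal/mol); the value computed at B3LYP-D3(BJ)/def2-SVP is -23.4 kcal/mol; the difference, 0.2 kcal/mol, is inside the margin.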